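Bonds to make and break in `CS[C:5](=[S:3])[O:8][CH2:9][CH2:7]CCl>>CS[C:5]([SH:3])=[O:8].ClC[CH:7]=[CH2:9]`: H7-S3 forms, H7-C7 breaks and C9-O8 breaks. That makes one bond gained and two lost, and three others change order as drawn: C7-C9 rises to a double bond, O8-C5 rises to a double bond, C5-S3 drops to a single bond.

Now the reactant itself, `CS[C:5](=[S:3])[O:8][CH2:9][CH2:7]CCl`, atom by atom. C5 is the carbon of the xanthate unit, and it carries three heteroatoms: S3 by a double bond, O8 by a single bond, and a second sulfur that bears a methyl group. O8 links C5 to the chain: C9 is the methylene on oxygen, C7 is the methylene next along and holds H7, and a chloromethyl group hangs on C7.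

Where does H7 go? S3 is the atom that receives it: the hydrogen ends up on the sulfur that was doubly bonded to C5, and the sulfur with the methyl group keeps both its bonds. The chloromethyl group also stays whole, carbon and chlorine, and rides along into the alkene.

Two molecules come out. One is `CS[C:5](=[O:8])[SH:3]`: C5 now holds O8 as a carbonyl oxygen, S3 as a thiol sulfur carrying the former H7, and the methyl-bearing sulfur. The other is `[CH2:9]=[CH:7]CCl`, allyl chloride, with its double bond between C7 and C9. C9 has given up oxygen and C7 has given up hydrogen, so these two neighbouring carbons are what the alkene is made of.

Trace the six changing bonds atom to atom and they join end to end: S3 to C5, C5 to O8, O8 to C9, C9 to C7, C7 to H7, H7 back to S3. At the transition state the reacting atoms form a ring of six atoms, and each of those six bonds is one edge of it. All of this belongs to the same step. How high is that saddle point?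

Each number in a solvent rests on single points at the gas-phase geometries, in electronic energy at B3LYP-D3(BJ)/def2-SVP, and is set against the gas phase; the barrier is counted from the minimum at the reactant end of the path; up to 0.5 kcal/mol counts as about the same. The calculation gives this step a barrier of 40.8 kcal/mol in the gas phase. In acetonitrile the conductor-like model lowers the barrier by 1.6 kcal/mol and SMD lowers it by 1.7 kcal/mol. In toluene the conductor-like model lowers the barrier by 0.8 kcal/mol and SMD lowers it by 0.9 kcal/mol. Of the two solvents in the conductor-like model, acetonitrile gives the lower barrier, by 0.8 kcal/mol. By charge is meant the IAO charge. The named atoms are H7, S3, C5, O8, C9 and C7 as drawn, where H7-S3 forms, H7-C7 and C9-O8 break, C7-C9 and O8-C5 rise to double bonds and C5-S3 drops to a single bond. The named atoms bear 0.22 e more charge, whatever its sign, at the transition state than at the reactant end of the path. In every 100 steps computed alike whose named atoms bear over 0.10 e more charge, signs aside, at the transition state, acetonitrile in the conductor-like model lowers the barrier in 64, raises it in 16 and leaves it about the same in 20: this step belongs to the 64 with the lower barrier; in SMD acetonitrile lowers this step's barrier.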